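`COc1cccc([S@:7]([CH2:6][CH:8]=[CH2:5])=[O:3])c1>>COc1cccc([S:7][O:3][CH2:5][CH:8]=[CH2:6])c1`

`COC(=O)c1ccc([S@:7]([CH2:6][CH:8]=[CH2:5])=[O:3])cc1>>COC(=O)c1ccc([S:7][O:3][CH2:5][CH:8]=[CH2:6])cc1`

Read from left to right, both reactions drawn here are of one class: each is a [2,3]-sigmatropic rearrangement of an allylic sulfoxide or selenoxide (the Mislow-Evans type).

One change separates the two structures: the aryl group on S7. The 3-methoxyphenyl member has a methoxy group on the ring, meta to the ring carbon bonded to S7; the 4-(methoxycarbonyl)phenyl member has a methoxycarbonyl group, para to that carbon. Note to self on position: the aryl ring sits directly on S7, an atom that loses a bond, and each substituent stands out on that ring, away from the reacting atoms.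

Each reactant is an allyl aryl sulfoxide. S7 bears the aryl ring, O3 and the allyl chain, which is attached through C6; C6 is joined to C8, and C8 is double-bonded to C5. S7 is drawn as a stereocentre.

The bond changes are the same for both members. C5-O3 forms and C6-S7 breaks. C5-C8 drops to a single bond, C8-C6 rises to a double bond, and S7-O3 drops to a single bond. At the transition state, S7, C6, C8, C5 and O3 form a ring of five atoms.

Each product is an allyl sulfenate ester. The allyl unit is now bound to O3 through C5, with C6 as the terminal methylene of the alkene. O3 links it to S7, which keeps its aryl ring and is drawn with no stereocentre.

The kind of energy and the level stay the same throughout: electronic energy, at B3LYP-D3(BJ)/def2-SVP; no lower barrier is named where the two lie within 1.0 kcal/mol; the energies in both media rest on the geometries optimised in the gas phase; either member's barrier starts from the reactant at its lowest located minimum.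

In the gas phase the calculation gives 13.1 kcal/mol for the 3-methoxyphenyl member and 10.9 kcal/mol for the 4-(methoxycarbonyl)phenyl member; between the two lies a gap of 2.2 kcal/mol, the 4-(methoxycarbonyl)phenyl member being the lower.

The 3-methoxyphenyl member comes to a barrier of 15.3 kcal/mol in a conductor-like polarizable continuum model of acetonitrile, the 4-(methoxycarbonyl)phenyl member to one of 13.5 kcal/mol: the two lie 1.8 kcal/mol apart, and the 4-(methoxycarbonyl)phenyl member has the lower barrier.

The 3-methoxyphenyl member's barrier moves by +2.2 kcal/mol from the gas phase to the conductor-like model of acetonitrile, the 4-(methoxycarbonyl)phenyl member's by +2.6 kcal/mol; with its sign, as the 4-(methoxycarbonyl)phenyl member's barrier less the 3-methoxyphenyl member's, the gap reads -2.2 kcal/mol and then -1.8 kcal/mol: a move of 0.4 kcal/mol.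

Across 156 counted pairs of 125 reactions in this class, the median size of a barrier's move is 2.8 kcal/mol, that of a gap's move 0.5 kcal/mol; 1.2 kcal/mol or less is the move of eight gaps in ten; of the 86 pairs whose gap is called in the gas phase, the order in the conductor-like model of acetonitrile is the same in 73, the reverse in none and too close to call in 13; this pair is among those counted.

For a further pair of this class, the gap in the conductor-like model of acetonitrile is usually found within 1.2 kcal/mol of the gap in the gas phase; against a gap's 0.5 kcal/mol, a barrier's own median move is 2.8 kcal/mol: twice as much or more; these numbers are on the change of medium alone, not on how true the continuum model is.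

For this pair the gap's move is 0.4 kcal/mol: within the 1.2 kcal/mol that covers eight cases of ten; and the order stands: the lower barrier is the 4-(methoxycarbonyl)phenyl member's in the gas phase and in the conductor-like model of acetonitrile.

How often such an estimate holds was counted on some computed cases of the class; for further cases it may hold less often.

Outside that comparison, on the same geometries, the more reliable ωB97M-V/def2-TZVP gives gas-phase barriers of 25.2 kcal/mol for the 3-methoxyphenyl member and 23.9 kcal/mol for the 4-(methoxycarbonyl)phenyl member.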